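Question: which bonds change in this rearrangement of one molecule, and what does each reacting atom bear at either end of the step?

The reactant `C=[C:9](O)[C:7](=C)[C:4](N)=[O:6]` is a primary amide on a diene: the carbonyl carbon C4 bears an amino group and the oxygen O6, and its neighbour C7 bears a methylene end through a double bond. C9, joined to C7 by a single bond, bears a hydroxyl group and a second methylene end. The product is `C=[C:9](O)[O:6][C:4](N)=[C:7]=C`.

A carbon-oxygen bond forms, a carbon-carbon bond breaks, a carbon-carbon single bond becomes a double bond and a carbon-oxygen double bond becomes a single bond: this step and the other members of its class, steps that start from one molecule, taken from two public data sets and computed anew, share this pattern of bonds. For the class it counts which bonds change and which of them share an atom, nothing else in the molecule; no member has more than 10 non-hydrogen atoms.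

The reacting atoms make up a chain in the reactant, running from O6 through C4 and C7 to C9, and the two ends of that chain become bonded to each other. C9-O6 forms, C9-C7 breaks, C4-C7 rises to a double bond and C4-O6 drops to a single bond. At the saddle point C9, C7, C4 and O6 form a ring of four atoms. The product is an allene and an enol ether: O6 now links C4 to C9, and C7 carries two double bonds, one to C4 and one to its methylene end. C4 now bears the amino group, O6 and the double bond to C7, while C9 bears O6 in place of C7.

The two barriers are taken from the minimum at the reactant end of the path; one level serves throughout, B3LYP-D3(BJ)/def2-SVP, for geometries and harmonic frequencies too; free energies are for an ideal gas at 1 atm, 298.15 K; in this class one molecule passes through the saddle point. A Gibbs free energy of activation adds to the electronic barrier the changes in zero-point energy, thermal enthalpy and, times minus the temperature, entropy. In electronic energy the barrier is 82.6 kcal/mol, in free energy 80.8 kcal/mol: this step's correction comes to -1.8 kcal/mol. The class is counted over 244 steps: their median correction is -1.8 kcal/mol, and four in five of them fall between -3.2 kcal/mol and -0.4 kcal/mol; the step told here lies inside that range. A margin of 1.4 kcal/mol around the electronic barrier less 1.8 kcal/mol took in at least four in five of these steps: keep it for a further step. 82.6 kcal/mol less 1.8 kcal/mol leaves 80.8 kcal/mol; computed: 80.8 kcal/mol; the gap, 0.0 kcal/mol, lies inside the margin.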